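`[CH2:5]=[NH+:3][CH2-:7].Fc1cc(F)cc([C:6]#[CH:9])c1>>Fc1cc(F)cc([C:6]2=[CH:9][CH2:5][NH:3][CH2:7]2)c1`

`[CH2:5]=[NH+:3][CH2-:7].Fc1c(F)c(F)c([C:6]#[CH:9])c(F)c1F>>Fc1c(F)c(F)c([C:6]2=[CH:9][CH2:5][NH:3][CH2:7]2)c(F)c1F`

Taken from left to right as drawn, the one reaction is a 1,3-dipolar cycloaddition of an azomethine ylide to an alkyne and so is the other.

Same in the 3,5-difluorophenyl member and the pentafluorophenyl member: the azomethine ylide on the left-hand side and the five labelled atoms. In that ylide, the chain runs C5, N3, C7, with a double bond C5-N3, a positive formal charge on N3 and a negative formal charge on C7. Its partner on the left-hand side is a terminal alkyne with the triple bond C9-C6; C9 carries a hydrogen and C6 carries an aryl ring. The right-hand side is one molecule, built on a five-membered ring of C6, C9, C5, N3 and C7.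

Two bonds form, C5-C9 and C7-C6, and they close that ring. C5-N3 drops to a single bond. C9-C6 is triple on the left-hand side and double on the right-hand side. The formal charges on N3 and C7 are gone from the right-hand side.

The changed group is the aryl ring on C6: 3,5-difluorophenyl in one member, pentafluorophenyl in the other. On both sides of each reaction, it is bonded directly to C6, an atom whose bonds change, so the ring itself stands on a reacting atom. The fluorines are further off, on the ring carbons. The two ring carbons flanking the attachment point carry hydrogen in the 3,5-difluorophenyl member and fluorine in the pentafluorophenyl member.

Two reaction energies within 1.0 kcal/mol of each other are too close to call; otherwise the more negative one is named as the lower; only the level changes; the reaction energies stay electronic and in the gas phase; one definition serves both members: right-hand side less left-hand side, taken between the separate, relaxed molecules of the two sides; reactants and products keep the structures optimised at B3LYP-D3(BJ)/def2-SVP, at whichever level their energy is computed.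

At B3LYP/def2-SVP, -77.9 kcal/mol is computed as the reaction energy of the 3,5-difluorophenyl member, -79.0 kcal/mol as that of the pentafluorophenyl member; the two differ by 1.1 kcal/mol, with the pentafluorophenyl member the lower.

At B3LYP-D3(BJ)/def2-SVP the 3,5-difluorophenyl member shows a reaction energy of -84.2 kcal/mol, the pentafluorophenyl member one of -85.2 kcal/mol; the two differ by 1.0 kcal/mol: too close to call.

Subtracting the 3,5-difluorophenyl member's reaction energy from the pentafluorophenyl member's gives the energy of a formal exchange: the pentafluorophenyl member's reaction forwards, the 3,5-difluorophenyl member's backwards.

Putting B3LYP-D3(BJ)/def2-SVP in place of B3LYP/def2-SVP shifts the 3,5-difluorophenyl member's reaction energy by -6.3 kcal/mol and the pentafluorophenyl member's by -6.2 kcal/mol; that takes the difference from -1.1 kcal/mol to -1.0 kcal/mol: a change of 0.1 kcal/mol.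

For this class the count runs over 545 pairs, which draw on 374 reactions: one reaction energy shifts by 7.2 kcal/mol and a pair's difference by 0.6 kcal/mol (median sizes); in eight pairs out of ten the difference changes by 1.1 kcal/mol at most; of 483 pairs with a lower member at B3LYP/def2-SVP, that member is still the lower at B3LYP-D3(BJ)/def2-SVP in 462, the other one in none, and the call is too close in 21; that count includes this pair.

Looking ahead to the next pair of this class, the difference at B3LYP/def2-SVP is kept as the estimate at B3LYP-D3(BJ)/def2-SVP, with 1.1 kcal/mol either way covering eight cases out of ten; of the 483 ranked pairs the ranking survives in 462; one reaction energy alone shifts by 7.2 kcal/mol in the median, at least double the 0.6 kcal/mol of a difference; the counts compare one setting with the other and give no verdict on either level.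

Held against that rule, this pair's difference changes by 0.1 kcal/mol, within the rule's 1.1 kcal/mol; at B3LYP/def2-SVP the lower reaction energy belongs to the pentafluorophenyl member; at B3LYP-D3(BJ)/def2-SVP the call is too close.

How often such an estimate holds was counted on some computed cases of the class; for further cases it may hold less often.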